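Which bonds have to be made and broken in `[CH:8]#[N+:6][CH2-:2].C[C:5]#[C:4]c1ccccn1>>C[C:5]1=[C:4](c2ccccn2)[CH2:2][N:6]=[CH:8]1`? The drawing breaks none, and two bonds form, C8-C5 and C2-C4. The step drawn here, read from left to right, is a 1,3-dipolar cycloaddition of a nitrile ylide to an alkyne.

What is each molecule? In the nitrile ylide `[CH:8]#[N+:6][CH2-:2]`, N6 carries a formal positive charge and stands between its two carbons. C8 bears one hydrogen and is joined to N6 by a triple bond. C2 is a methylene end with a formal negative charge, singly bonded to N6. The alkyne `C[C:5]#[C:4]c1ccccn1` has a methyl group on C5. On C4 it has a pyridine ring, attached through the ring carbon next to the ring nitrogen.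

Which end meets which? The hydrogen-bearing C8 joins the methyl-bearing C5, and the methylene C2 joins the pyridine-bearing C4.

What does the product contain? In `C[C:5]1=[C:4](c2ccccn2)[CH2:2][N:6]=[CH:8]1`, the ylide's three heavy atoms and the two alkyne carbons make up a five-membered ring with no formal charges. C5-C4 is a double bond there, and the carbon-nitrogen triple bond of the ylide has become a double bond.

Every barrier here is an electronic energy at B3LYP-D3(BJ)/def2-SVP; every structure stays as optimised in the gas phase; a solvent model changes the energy alone; the zero of every barrier is the separated molecules. For this step a barrier of 5.5 kcal/mol in the gas phase stands beside one of 9.2 kcal/mol in a conductor-like polarizable continuum model of acetonitrile, and the shift is +3.7 kcal/mol. In the class as counted, 305 steps, a median shift of +1.8 kcal/mol is found, and a span of +1.1 kcal/mol to +2.6 kcal/mol for eight of ten; this step belongs to those counted and lies above that span. When a further step of the class is taken up, the barrier in the gas phase plus 1.8 kcal/mol serves as the estimate of the one in the conductor-like model of acetonitrile, plus or minus 0.8 kcal/mol, the span's greatest distance from the median; the margin takes up the spread of the shift: how near a continuum model comes to a real solvent is another matter. For the step at hand, 5.5 kcal/mol plus 1.8 kcal/mol gives 7.3 kcal/mol; computed in the conductor-like model of acetonitrile, the barrier is 9.2 kcal/mol, a distance of 1.9 kcal/mol, outside the margin; without the 1.8 kcal/mol of the rule the gap is 3.7 kcal/mol.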